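Bonds to make and bonds to give up are read off the labelled reaction `N#CC[N:7]=[N+:8]=[N-:9].O=[N+]([O-])[CH:1]=[CH2:5]>>N#CC[N:7]1[N:8]=[N:9][CH2:5][C@H:1]1[N+](=O)[O-]`, and the two to make are N7-C1 and N9-C5. As drawn, from left to right, this step is a 1,3-dipolar cycloaddition of an azide to an alkene.

The left-hand molecule is cyanomethyl azide: a chain of three nitrogens, N7, N8 and N9, with N7 carrying a methylene group that in turn carries the cyano group. As drawn, N7-N8 and N8-N9 are both double bonds, N8 has a formal plus charge and N9, the far end of the chain, a formal minus charge. The right-hand molecule is nitroethylene, a two-carbon alkene. Its C1 bears the nitro group and one hydrogen, and its C5 is a bare methylene end with two hydrogens. The nitro group has its own pair of formal charges, plus on its nitrogen and minus on one oxygen, and those stay as drawn on both sides of the arrow.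

The labels give the pairing of the ends. N7, the nitrogen with the cyanomethyl group, bonds to C1, the carbon with the nitro group. N9, the bare end of the azide, bonds to C5. N8 takes no new partner. No atom is lost from either molecule, and every atom of both reactants stands in the one product. Across the alkene, C1-C5 drops to a single bond. In the azide, N7-N8 drops to a single bond. The cyano group stands outside the bonds that change, and so does the nitro group.

The product, `N#CC[N:7]1[N:8]=[N:9][CH2:5][C@H:1]1[N+](=O)[O-]`, holds a new five-membered ring of N7, N8, N9, C5 and C1. N7 now bears the cyanomethyl group and has three single bonds, C5 is a ring methylene joined to N9, and C1 keeps its nitro group and its hydrogen and is a stereocentre as drawn. The formal charges of the azide are gone from N8 and N9.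

Both barriers count from the separated molecules, at B3LYP-D3(BJ)/def2-SVP, with geometries and harmonic frequencies of that level, as ideal gases at 298.15 K and 1 atm each; in this class two molecules meet at the saddle point. Added here are the changes in zero-point energy and thermal enthalpy and the entropy term, which is minus the temperature times the change in entropy. 10.3 kcal/mol in electronic energy, 24.4 kcal/mol in free energy: a correction of +14.1 kcal/mol. By itself the entropy term is +13.5 kcal/mol: two molecules that moved freely are one unit at the saddle point, and that motion is now vibration. 470 reactions counted for the class: a median correction of +13.9 kcal/mol, four in five between +12.9 kcal/mol and +15.1 kcal/mol; here it lies inside that range. What to try on a further reaction of the class: add 13.9 kcal/mol, allow a margin of 1.2 kcal/mol; at least four cases in five stayed inside that. This reaction's own sum, 24.2 kcal/mol, misses the computed 24.4 kcal/mol by 0.2 kcal/mol: inside the margin.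

How often such an estimate holds was counted on some computed cases of the class; for further cases it may hold less often.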